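Note to self, read the drawing for what sits at the reacting atoms: `[CH3:5][OH:1].C[C@@H](Cl)[CH:3]=[O:2]>>[CH2:5]=[O:1].C[C@@H](Cl)[CH2:3][OH:2]`. The step drawn here, read from left to right, is an uncatalysed transfer of two hydrogens from an alcohol to a carbonyl group. The alcohol is methanol, `[CH3:5][OH:1]`: C5 carries three hydrogens, H5 among them, plus O1, and O1 bears H1. The carbonyl partner is a three-carbon aldehyde, `C[C@@H](Cl)[CH:3]=[O:2]`: C3 carries one hydrogen and is double-bonded to O2, and the carbon next to C3 bears a chlorine, a methyl group and a hydrogen. H5 leaves C5 and passes to C3: H5-C5 breaks, H5-C3 forms. H1 leaves O1 and passes to O2: O1-H1 breaks, H1-O2 forms. C5-O1 rises to a double bond, which gives formaldehyde, `C=O`. C3-O2 drops to a single bond, which gives the chloro alcohol `C[C@@H](Cl)CO`. One level serves throughout, B3LYP-D3(BJ)/def2-SVP, and the energies are electronic; the zero of every barrier is the separated molecules; the geometries are those optimised in the gas phase, and a solvent model enters by single-point energies on them. For this step the calculation gives a barrier of 19.9 kcal/mol in the gas phase and of 22.3 kcal/mol in a conductor-like polarizable continuum model of acetonitrile: the change of medium shifts the barrier by +2.4 kcal/mol. Taking the 249 counted steps of the class together, eight of ten shifts lie from +1.7 kcal/mol to +3.0 kcal/mol, around a median of +2.4 kcal/mol; this step, itself counted, lies within that span. Where a further step of this class comes in, add 2.4 kcal/mol to the value in the gas phase, and the result estimates that step's barrier in the conductor-like model of acetonitrile; that estimate has a margin of 0.7 kcal/mol (so far does the span reach from its median); such a margin leaves the continuum model's own error aside. For the step at hand, 19.9 kcal/mol plus 2.4 kcal/mol gives 22.3 kcal/mol, the very value computed in the conductor-like model of acetonitrile, to the tenth; with nothing added the gap would be 2.4 kcal/mol. This step's gas-phase barrier is better taken from ωB97M-V/def2-TZVP, which on the same geometries gives 28.5 kcal/mol.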